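Notes for later, on one step. At the reactant end of the path stand two partners: the alkyne `C#CC(C)(C)C(=O)N(C)C` and the sulfenic acid `CSO`. With the reacting atoms labelled, the step as drawn is `CN(C)C(=O)C(C)(C)[C:7]#[CH:1].C[S:3][OH:5]>>CN(C)C(=O)C(C)(C)/[CH:7]=[CH:1]/[S@:3](C)=[O:5]`. As drawn, from left to right, this step is a syn addition of a sulfenic acid to an alkyne over five centres, giving the vinyl sulfoxide.

Reading the alkyne: C1 is the terminal carbon and carries its own hydrogen. C7 is the inner alkyne carbon, joined to a carbon that bears two methyl groups and the dimethylamide group. Reading the acid: S3 carries a methyl group and O5, and O5 carries H5. Five atoms take part: C1, C7, S3, O5 and H5. As drawn, C7-H5 forms, C1-S3 forms and O5-H5 breaks. In the drawn product C1 and C7 share a double bond where the alkyne has a triple bond, and the sulfur-oxygen bond is drawn double where the acid has it single. The methyl group stays on S3.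

Three things to settle on the way: the place of the transition state, the height of the barrier, and the timing of the bonds.

Conventions for these notes: energies are given in electronic energy at B3LYP-D3(BJ)/def2-SVP in the gas phase and a barrier is counted from the complex of the two partners, unless something else is named. By bond order is meant the Wiberg bond order in the IAO basis, by charge the IAO charge.

The atoms to watch are those of C7-H5, C1-S3 and O5-H5. Once 24% of the stretch of the path in which the bonds change lies behind, the electronic energy at B3LYP-D3(BJ)/def2-SVP in the gas phase has come to 13.6 kcal/mol above the complex of the two partners; C7-H5 measures 1.80 Å (bond order 0.11), C1-S3 measures 2.59 Å (0.16), O5-H5 measures 1.00 Å (0.75).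

Where does the transition state lie? 48% of the stretch of the path in which the bonds change lies before the transition state. And judged by the bond orders? Early or late is judged here by the bond orders: on average the three forming and breaking bonds have come 41% of their way at the transition state (early under 40%, late over 60%), which makes it central; the place on the way, in per cent of the stretch, is a second measure.

How high is the climb? The calculation gives a barrier that comes to 18.7 kcal/mol above the complex of the two partners, in electronic energy at B3LYP-D3(BJ)/def2-SVP in the gas phase. Beside it stands a barrier that comes to 21.9 kcal/mol above the complex of the two partners, in electronic energy at ωB97M-V/def2-TZVP//B3LYP-D3(BJ)/def2-SVP in the gas phase.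

Do O5-H5 and C7-H5 change together or one after the other? Along the path O5-H5 and C7-H5 change together. And which of the two is further along at the transition state? O5-H5 and C7-H5 are about equally far along at the transition state. How far along the stretch has each of the three bonds made half of its change? Here, C7-H5 has made half of its change by 51% of the stretch of the path in which the bonds change, C1-S3 has made half of its change by 49% of that stretch, and O5-H5 has made half of its change by 50% of that stretch. The path runs in one stage.

Once more to C7-H5, C1-S3 and O5-H5. Once 99% of the stretch of the path in which the bonds change lies behind, the electronic energy at B3LYP-D3(BJ)/def2-SVP in the gas phase has come to 6.7 kcal/mol below the complex of the two partners; C7-H5 measures 1.10 Å (bond order 0.86), C1-S3 measures 1.88 Å (0.83), O5-H5 measures 1.87 Å (0.06). At 99% of that stretch the path is not yet at its end: the energy there lies 8.5 kcal/mol above the minimum at the product end of the path. The calculation finds a reaction energy that comes to -15.2 kcal/mol between the minima at the two ends of the path, in electronic energy at B3LYP-D3(BJ)/def2-SVP in the gas phase. The def2-SVP basis is too small for the bonds of oxidised sulfur. With the geometries unchanged, a better level, ωB97M-V/def2-TZVP, gives this step a reaction energy of -22.5 kcal/mol.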